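`[BH3-:9][NH3+:8].C/[CH:3]=[N:5]/C>>[BH2:9][NH2:8].C[CH2:3][NH:5]C`

`[BH3-:9][NH3+:8].C/[N:5]=[CH:3]/c1cccc(C#N)c1>>[BH2:9][NH2:8].C[NH:5][CH2:3]c1cccc(C#N)c1`

The two reactions drawn here belong to one class: read from left to right, each is a transfer of two hydrogens from an amine borane to an imine.

One change separates the two structures: the group on C3. The methyl member has a methyl group there. The 3-cyanophenyl member has a benzene ring there, joined to C3 through a ring carbon, with a cyano group at the meta position of that ring. So the changed group sits directly on a reacting atom, and C3 takes on a new bond. The cyano group itself is further off and takes no part in the drawn bond changes.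

The rest is shared. The hydrogen source is ammonia borane: B9 is bonded to N8, with a formal minus charge on B9 and a formal plus charge on N8. Each imine has a C3-N5 double bond, one hydrogen on C3 and a methyl group on N5.

Two bonds form, H8-N5 and H9-C3. Two break, H8-N8 and B9-H9. C3-N5 drops to a single bond.

Both reactions give aminoborane, with two hydrogens left on B9 and two on N8. Each also gives a secondary amine: N5 carries the former H8, its methyl group and C3, and C3 is now a methylene bearing the former H9 and the member's own group.

Two barriers that lie 1.0 kcal/mol or less apart count as too close to call; both members' barriers are counted from the separated molecules; the barriers are given in electronic energy, in the gas phase; no structure is optimised anew for either level: the geometries are those of B3LYP-D3(BJ)/def2-SVP.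

At B3LYP-D3(BJ)/def2-SVP one finds a barrier of 5.2 kcal/mol for the methyl member and of 6.6 kcal/mol for the 3-cyanophenyl member; the gap is 1.4 kcal/mol, and the lower barrier is the methyl member's.

The methyl member comes to a barrier of 12.7 kcal/mol at ωB97M-V/def2-TZVP, the 3-cyanophenyl member to one of 13.7 kcal/mol; at 1.0 kcal/mol apart the two are too close to call.

The barriers move by +7.5 kcal/mol for the methyl member and by +7.1 kcal/mol for the 3-cyanophenyl member between B3LYP-D3(BJ)/def2-SVP and ωB97M-V/def2-TZVP: the gap (the 3-cyanophenyl member's barrier less the methyl member's) goes from +1.4 kcal/mol to +1.0 kcal/mol and so moves by 0.4 kcal/mol.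

Taking the counted pairs of the class together, 77 pairs of 79 reactions, the same change of level moves a barrier by 7.5 kcal/mol in the median and a pair's gap by 0.5 kcal/mol, sizes without sign; eight of ten gaps move by 1.2 kcal/mol or less; 45 of the pairs have a gap that is called at B3LYP-D3(BJ)/def2-SVP: at ωB97M-V/def2-TZVP the order is kept in 35 of these, turned round in none and too close to call in 10; this pair is one of those counted.

Should a further pair of this class come up, carry the gap over from B3LYP-D3(BJ)/def2-SVP to ωB97M-V/def2-TZVP unchanged and allow 1.2 kcal/mol, which covers eight cases of ten; against a gap's 0.5 kcal/mol, a barrier's own median move is 7.5 kcal/mol: twice as much or more; what is counted is what the change of level does to a pair's gap, not the error of either level.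

This pair's gap moves by 0.4 kcal/mol, within the allowance of 1.2 kcal/mol; the pair's order, called at B3LYP-D3(BJ)/def2-SVP, comes too close to call at ωB97M-V/def2-TZVP.

How often such an estimate holds was counted on some computed cases of the class; for further cases it may hold less often.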